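In `[N-:3]=[N+:9]=[O:6].CC(C)(C)O[C:5](C)=[CH2:4]>>CC(C)(C)O[C@:5]1(C)[N:3]=[N:9][O:6][CH2:4]1`, two bonds have to be made, O6-C4 and N3-C5, while O6-N9 and C4-C5, each drawn double, drop to single bonds. One reactant is nitrous oxide, a chain of three atoms with N9 in the middle, double-bonded as drawn to N3 at one end and to O6 at the other. N3 carries the formal negative charge and N9 the formal positive charge. The other reactant is an alkene with its double bond between C4 and C5. C4 is a methylene end with two hydrogens and no other group. C5 carries a methyl group and the oxygen of a tert-butoxy group, a carbon with three methyl groups on that oxygen. The product is a neutral ring of five atoms: O6 now bears C4 and N9, N3 now bears C5 and N9, C4 is a ring methylene, and C5 is a stereocentre carrying N3, C4, the methyl group and the tert-butoxy oxygen. For this reaction's class there is a card (a summary in numbers, counted over reactions of one class), made from 33 reactions that we computed ourselves; as drawn, each is a 1,3-dipolar cycloaddition of nitrous oxide to an alkene; without exception they pair nitrous oxide with N-allylmaleimide, or a monosubstituted or 1,1-disubstituted alkene; where a reaction has more than one path, the card counts the one that bonds the substituted carbon of the alkene to the nitrogen end of the dipole. Measured from the separated molecules, every barrier here is an electronic energy at ωB97M-V/def2-TZVP//B3LYP-D3(BJ)/def2-SVP in the gas phase. Half of the card's barriers lie under 28.8 kcal/mol, half over it; the middle eight tenths reach from 27.2 kcal/mol to 31.8 kcal/mol. Tried on its own members, each left out in turn, the median of the others misses the calculated barrier by 1.6 kcal/mol on the mean; 73% of these estimates lie within two kcal/mol. For this reaction, left out of the count, the card says 28.8 kcal/mol. Computed for this reaction itself, the barrier is 34.1 kcal/mol. Among the card's barriers this one lies over the upper end of the span that holds eight of ten. By 5.3 kcal/mol the estimate is too low: a miss larger than the card's mean error, 1.6 kcal/mol. At the saddle point, for O6-C4 the card's middle eight tenths run from 1.97 Å to 2.07 Å, the card's estimate is 2.02 Å, the calculated length 2.00 Å; for N3-C5 the card's middle eight tenths run from 2.02 Å to 2.07 Å, the card's estimate is 2.05 Å, the calculated length 2.06 Å.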